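The problem as set: for `N[C:3](=O)[CH2:2][CH2:4][O:6]O>>[CH2:4]=[CH2:2].N[C:3](=O)[O:6]O`, how high is the barrier, and how long are C3-O6, C2-C3 and C4-O6 at the transition state? The answer is wanted in the following convention. The saddle point and the energies are the RGD1 data set's: electronic energies at B3LYP-D3/TZVP in the gas phase, each side as the set optimised it, each molecule on its own. The set assigned the saddle point to this reaction with a trained classifier and reports no path followed from it at a DFT level. Bond orders (Wiberg, IAO basis) and IAO charges are ours, at B3LYP-D3(BJ)/def2-SVP on the set's geometries.

I read the structures. In the reactant `N[C:3](=O)[CH2:2][CH2:4][O:6]O`, the amide carbon C3 is bonded to the methylene C2. C2 is bonded to the methylene C4, and C4 carries the hydroperoxy oxygen O6. In the products, C2 and C4 make up `[CH2:4]=[CH2:2]`, and C3 sits on O6 in `N[C:3](=O)[O:6]O`. So C3-O6 forms, C2-C3 breaks and C4-O6 breaks. C4-C2 rises to a double bond. The four reacting atoms C3, C2, C4 and O6 close a ring of four at the transition state.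

How high should that be? The forecaster reasoned that a four-membered arrangement gives poor orbital overlap and that two sigma bonds break there against only partial new bonding, so it expected a very high barrier. It thought that an empty orbital on the acyl carbon could take up a lone pair of O6 and that this should ease the cost somewhat. For the geometry, the forecaster pictured the carbamoyl group as largely detached from C2, so C2-C3 should be strongly stretched. It expected C3-O6 to be long still, because O6 would remain partly tied to C4.

Now the energies. For the climb I take from the calculation a barrier of 67.3 kcal/mol above the reactant. On that height: the blind forecast of 85.0 kcal/mol for the barrier came out 17.7 kcal/mol too high. The two sides differ by a reaction energy that comes to 15.8 kcal/mol. The way back has a reverse barrier of 51.5 kcal/mol above the separate products.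

Next the ring itself. The optimised saddle point has C3-O6 at 1.69 Å and C2-C3 at 1.99 Å and C4-O6 at 1.91 Å at the transition state. For the new bond, the forecast of 1.95 Å for C3-O6 came out 0.26 Å too long. The forecast of 2.10 Å for C2-C3 came out 0.11 Å too long, which counts as a hit. How far has each bond come? On average the three forming and breaking bonds stand at 56% of their change in bond order, and I note a synchronicity of 0.99 at the transition state.

In short: a barrier of 67.3 kcal/mol above the reactant at B3LYP-D3/TZVP; C3-O6 at 1.69 Å and C2-C3 at 1.99 Å and C4-O6 at 1.91 Å at the transition state.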